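The bonds to be made and broken are read from the step as drawn: `COCc1ccc[n:1][c:6]1[N:9]=[N+:2]=[N-:5]>>COCc1ccc[n:1]2[c:6]1[n:9][n:2][n:5]2`. As drawn, from left to right, this step is an azide-tetrazole ring closure. The one new bond is N1-N5, which joins the ring nitrogen to the terminal nitrogen of the azide group, and no bond is drawn as broken. The reactant is a pyridine in which N1 and C6 are neighbours in the six-membered ring and C6 carries the azide chain of N9, N2 and N5. N9 is bonded to C6 and doubly to N2, and N2 is doubly bonded to N5, with a formal positive charge on N2 and a formal negative charge on N5. The other ring neighbour of C6 is a carbon bearing the methoxymethyl group, and the remaining three ring carbons each carry hydrogen. The product is a neutral fused bicycle with no formal charges. Its tetrazole ring consists of N1, C6, N9, N2 and N5 and is fused to the six-membered ring at N1 and C6. N1 has two ring neighbours in the reactant and three in the product. C6-N9 gains double-bond character, and N2-N5, drawn double in the reactant, is a bond of the tetrazole ring in the product. The geometries come from B3LYP-D3(BJ)/def2-SVP and stay the same at both levels; each reaction energy is taken between the reactant and the product, each at its lowest located minimum; the comparison is of electronic energies in the gas phase. At B3LYP-D3(BJ)/def2-SVP this step's reaction energy is 0.1 kcal/mol; at ωB97M-V/def2-TZVP it is -5.8 kcal/mol; the shift is -5.9 kcal/mol; so the reaction energy changes sign with the level. Over 401 counted steps of this class, the median shift is -5.7 kcal/mol and eight of ten fall between -6.2 kcal/mol and -5.1 kcal/mol; this step is among those counted and lies inside that span. With a further step of this class in hand, take 5.7 kcal/mol off its reaction energy at B3LYP-D3(BJ)/def2-SVP to estimate the one at ωB97M-V/def2-TZVP, with a margin of 0.6 kcal/mol, that span's farthest reach from its median; it is the shift's spread that the margin measures: how near either level comes to the true value is another matter. For this step the rule yields 0.1 kcal/mol less 5.7 kcal/mol, that is -5.6 kcal/mol, where ωB97M-V/def2-TZVP gives -5.8 kcal/mol, 0.2 kcal/mol away, inside the margin.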